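`C=[CH:5][CH2:6][C:1](=O)[NH2:9]`

Notes to self on the bonds that have to be made and broken. N9-C5 forms. C6-C5 breaks, and C1-N9 breaks. That is the whole list of bonds made and broken, and it is worth drawing out so the labels stick.

The reactant is `C=[CH:5][CH2:6][C:1](=O)[NH2:9]`. Reading the chain: a terminal methylene is double-bonded to C5, C5 is joined to the methylene C6, C6 is joined to the carbonyl carbon C1, and C1 carries both the oxygen and the amino nitrogen N9. The products are `O=[C:1]=[CH2:6]` and `C=[CH:5][NH2:9]`. In the ketene product C6 and C1 stay joined, and C6-C1 rises to a double bond. In the other product N9 sits on C5, the carbon that held C6 at the start. The amino group has swapped places, from the carbonyl carbon to the vinyl carbon, and the molecule has come apart into two fragments.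

The reacting atoms are C5, C6, C1 and N9, and at the transition state they form a ring of four atoms. Three of the ring's edges are there in the reactant as drawn; the edge that is missing is the new bond.

Questions to carry along the path. How high is the barrier? Where on the path does the transition state come? Do the new bond to nitrogen and the loss of the old bond to nitrogen go together, or one after the other?

Conventions, so I do not have to look them up again: by bond order is meant the Wiberg bond order in the IAO basis, and what follows is electronic energy at B3LYP-D3(BJ)/def2-SVP in the gas phase wherever nothing else is named, with each barrier counted from the minimum at the reactant end of the path.

Start at the reactant end and look at the four-atom ring: how far is N9 from C5, and are the two bonds that must break still whole? 3% into the stretch of the path in which the bonds change, the electronic energy at B3LYP-D3(BJ)/def2-SVP in the gas phase stands at 32.8 kcal/mol above the minimum at the reactant end of the path; N9-C5 is 2.17 Å long (bond order 0.08), C6-C5 is 1.56 Å long (1.00), C1-N9 is 1.40 Å long (1.11).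

Next thing to find is the top of the profile. In the calculation, the transition state comes at 35% of the stretch of the path in which the bonds change. The climb to it comes out as a barrier of 93.1 kcal/mol in electronic energy above the minimum at the reactant end of the path at B3LYP-D3(BJ)/def2-SVP in the gas phase. Single points on the same geometries give a barrier of 93.9 kcal/mol in electronic energy above the minimum at the reactant end of the path at ωB97M-V/def2-TZVP//B3LYP-D3(BJ)/def2-SVP in the gas phase.

Now go past the top and look at the same three bonds again, with an eye on nitrogen, which at this stage has a partner on either side of the ring. 49% into the stretch of the path in which the bonds change, the electronic energy at B3LYP-D3(BJ)/def2-SVP in the gas phase stands at 83.0 kcal/mol above the minimum at the reactant end of the path; N9-C5 is 1.51 Å long (bond order 0.92), C6-C5 is 2.11 Å long (0.28), C1-N9 is 1.64 Å long (0.66).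

Worth comparing the entries bond by bond with the point near the start; I leave that reading to the numbers themselves.

That leaves the question about the two bonds to nitrogen, the one to the vinyl carbon and the one to the carbonyl carbon. On the sequence the computed path is clear: along the path C1-N9 lags behind N9-C5.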